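How do the atoms of these two ketenes connect in this step, and what barrier does the calculation give for it?

Begin with the groups on the drawing: `O=[C:2]=[CH:3]F.CC(Cl)=[C:5]=[O:7]>>C/C(Cl)=[C:5]1/[C@H:3](F)[C:2](=O)[O:7]1`. As drawn, from left to right, this step is a [2+2] cycloaddition of two ketenes to a 4-alkylidene beta-lactone (the diketene type).

The left-hand molecule is `O=[C:2]=[CH:3]F`. Its central ketene carbon is C2, which holds a double bond to an unlabelled oxygen and a double bond to C3. C3 is the outer carbon of that ketene, and it bears one fluorine and one hydrogen. The right-hand molecule is `CC(Cl)=[C:5]=[O:7]`. Its central ketene carbon is C5, which holds a double bond to O7 on one side and a double bond to an unlabelled carbon on the other. That neighbouring carbon bears a chlorine and a methyl group.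

The reacting atoms are therefore C2 and C3 of the fluorine-bearing molecule, and C5 and O7 of the chlorine-bearing one. Two bonds form between the molecules. C3-C5 links the fluorine-bearing carbon to the central carbon of the other ketene, and C2-O7 links the other central carbon to the oxygen of the chlorine-bearing molecule. In the same step, C3-C2 drops to a single bond and C5-O7 drops to a single bond.

The product is `C/C(Cl)=[C:5]1/[C@H:3](F)[C:2](=O)[O:7]1`. What is new in it is a ring of four atoms: C5, C3, C2 and O7. C2 is now a ring carbonyl carbon, O7 is the ring oxygen, and C5 carries the double bond to the chlorine- and methyl-bearing carbon outside the ring.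

Gas phase, electronic energies, barriers from the separated molecules; the geometries come from B3LYP-D3(BJ)/def2-SVP. +1.8 kcal/mol: by so much this step's barrier moves from B3LYP-D3(BJ)/def2-SVP, 9.4 kcal/mol, to ωB97M-V/def2-TZVP, 11.2 kcal/mol. That move has a median of +2.4 kcal/mol in its class (266 steps computed alike) and runs from +0.7 kcal/mol to +3.4 kcal/mol in eight of ten: this step lies inside that span. A next step of this class computed alike: its barrier at B3LYP-D3(BJ)/def2-SVP plus the class's median, give or take 1.7 kcal/mol, is what to expect at ωB97M-V/def2-TZVP: it held in eight of ten or more of these steps. On this step itself 9.4 kcal/mol with the median added gives 11.8 kcal/mol, 0.6 kcal/mol from the 11.2 kcal/mol at ωB97M-V/def2-TZVP: within that allowance.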